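Bonds to make in `CN(C)C(=O)[CH:1]=[N+:5]=[N-:7].C[C:3]#[C:4]C(F)F>>CN(C)C(=O)[C@@H:1]1[N:5]=[N:7][C:3](C)=[C:4]1C(F)F`: C1-C4 and N7-C3, both between the two molecules. As drawn, from left to right, this step is a 1,3-dipolar cycloaddition of a diazo compound to an alkyne. The diazo compound is `CN(C)C(=O)[CH:1]=[N+:5]=[N-:7]`, a chain of C1, N5 and N7, with N5 formally positive and N7 formally negative. C1 carries one hydrogen and the dimethylamide group, attached through its carbonyl carbon. The alkyne is `C[C:3]#[C:4]C(F)F`, an internal one: C3 bears a methyl group and C4 a difluoromethyl group. Neither molecule loses a bond outright. C1-N5 drops to a single bond, and C4-C3 drops to a double bond. New in the product `C[C:3]1=[C:4](C(F)F)[C@H:1](C(=O)N(C)C)[N:5]=[N:7]1` is a five-membered ring with no formal charges: N5 is bonded to C1 and N7 to C3, and the two nitrogens stand side by side in the ring. The ring's carbon-carbon double bond lies between C3 and C4. C1 is now a saturated stereocentre, bonded to both N5 and C4. Gas phase, electronic energies, barriers from the complex of the two partners; the geometries come from B3LYP-D3(BJ)/def2-SVP. This step's barrier reads 21.5 kcal/mol at B3LYP-D3(BJ)/def2-SVP and 22.5 kcal/mol at B3LYP-D3(BJ)/def2-TZVP, a move by +1.0 kcal/mol. That move has a median of +0.7 kcal/mol in its class (54 steps computed alike) and runs from 0.0 kcal/mol to +1.2 kcal/mol in eight of ten: this step lies inside that span. For a next step of this class computed alike, add the class's median to its barrier at B3LYP-D3(BJ)/def2-SVP and allow 0.7 kcal/mol either way for the barrier at B3LYP-D3(BJ)/def2-TZVP: of the steps counted, eight of ten or more bear that out. Left as they are, this step's two barriers are 1.0 kcal/mol apart; the sum comes to 22.2 kcal/mol with the median, 0.3 kcal/mol away: within the allowance. This step is one of the 54 steps counted.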